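The forecaster thought on seeing `c1ccc([N-:2][N+:3]#[CH:7])cc1.COCC[C:4]#[CH:9]>>COCC[c:4]1[n:2](-c2ccccc2)[n:3][cH:7][cH:9]1` that a large driving force should carry this step along.

The step drawn here, read from left to right, is a 1,3-dipolar cycloaddition of a nitrile imine to an alkyne.

Partner A is `[CH:7]#[N+:3][N-:2]c1ccccc1`, which bears N2, N3 and C7, and partner B is `[CH:9]#[C:4]CCOC`, which bears C4 and C9.

Start with what the drawing shows. On partner A the phenyl group stands on N2, which bears the formal negative charge, and its neighbour N3 bears the formal positive charge. C7 is the terminal carbon, joined to N3 by a triple bond as drawn. On partner B, C9 is the end of the triple bond and carries a hydrogen, while C4 carries the methoxyethyl chain. Two bonds form: C7-C9 closes one side of the new ring and N2-C4 closes the other. The product is a five-membered ring of two nitrogens and three carbons, with the phenyl group on one nitrogen and the chain on the neighbouring carbon.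

The forecaster reasoned that a dipole of this kind should be reactive. It thought that the alkyne should be unactivated but easy to reach. The phenyl group on N2 should spread the dipole out and should raise the barrier slightly. The methoxyethyl chain on C4 was thought to be a weak donor with a small cost at that end. The forecaster concluded with one figure for the barrier.

On the geometry, the forecaster expected C7-C9 to form ahead of N2-C4. It reasoned that C7 should be the softer and more nucleophilic end of the dipole and that C9 should be the open end of the alkyne. It argued that N2 should be held back by its phenyl group and that the chain on C4 should get in the way. The forecaster expected a shorter distance at C7-C9 than at N2-C4 in the transition state. Both distances were expected to stay long, and the forecaster inferred from that and from the driving force that the transition state should be early.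

Now to the calculation. Take the orbitals of the two partners first: the gap from the HOMO of partner B to the LUMO of partner A at B3LYP-D3(BJ)/def2-SVP, 5.5 eV, is smaller than the gap from the HOMO of partner A to the LUMO of partner B at B3LYP-D3(BJ)/def2-SVP, 6.9 eV.

For the energies, the setting, unless another is named: electronic energy with zero-point energy, ωB97M-V/def2-TZVP//B3LYP-D3(BJ)/def2-SVP, the gas phase, with a barrier measured from the separated molecules. Over the whole step the calculation has a -103.2 kcal/mol reaction energy between the separate, relaxed molecules of the two sides, in electronic energy with zero-point energy at ωB97M-V/def2-TZVP//B3LYP-D3(BJ)/def2-SVP in the gas phase.

How high is the climb to the saddle point? On the geometries optimised at B3LYP-D3(BJ)/def2-SVP, the saddle point's and those of the minima on both sides, the barrier in electronic energy with zero-point energy above the separated molecules in the gas phase comes to 5.1 kcal/mol at B3LYP-D3(BJ)/def2-SVP, 7.5 kcal/mol at B3LYP-D3(BJ)/def2-TZVP, 8.6 kcal/mol at M06-2X/6-311+G(d,p), 9.9 kcal/mol at ωB97X-D/def2-TZVP and 9.4 kcal/mol at ωB97M-V/def2-TZVP. The blind forecast of 13.0 kcal/mol for the barrier in electronic energy with zero-point energy above the separated molecules at ωB97M-V/def2-TZVP//B3LYP-D3(BJ)/def2-SVP in the gas phase turned out 3.6 kcal/mol too high.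

A continuum solvent is the next question. Going from the gas phase to a conductor-like polarizable continuum model of acetonitrile at B3LYP-D3(BJ)/def2-SVP, in electronic energy, raises the barrier, counted from the separated molecules, by 1.6 kcal/mol. Going from the gas phase to a conductor-like polarizable continuum model of toluene at B3LYP-D3(BJ)/def2-SVP, in electronic energy, moves the barrier, counted from the separated molecules, by 0.9 kcal/mol: the two values count as about the same.

Now the saddle point itself. The optimised structure has a single imaginary frequency of 392i cm-1, and at this point the reacting atoms form a ring of five atoms. The path runs in one stage. Of the stretching of the two forming bonds in the imaginary mode, C7-C9 makes up 85%.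

How close have the atoms come? The new carbon-carbon contact comes out with C7-C9 at 2.26 Å at the transition state. The forecast of 2.20 Å for C7-C9 turned out 0.06 Å too short, which counts as a hit. The new nitrogen-carbon contact comes out with N2-C4 at 2.62 Å. The forecast of 2.50 Å for N2-C4 turned out 0.12 Å too short, which counts as a hit. For comparison, the finished ring has C7-C9 at 1.42 Å at the product end of the path and N2-C4 at 1.38 Å.

Distances are one measure, and the electrons give another. In what comes next, charges are IAO charges and bond orders are Wiberg bond orders in the IAO basis, at B3LYP-D3(BJ)/def2-SVP. For the two new bonds, the bond order of C7-C9 at the transition state, 0.25, is larger than that of N2-C4, 0.14. Inside the two partners the calculation has a bond order of 1.42 for N3-N2 at the transition state, a bond order of 2.13 for C7-N3 and a bond order of 2.63 for C9-C4.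

How far along the path is this structure? C7-C9 has made 18% of its change in bond order, and N2-C4 has made 11% of its change in bond order. On average the two forming bonds stand at 15% of their change in bond order, with a synchronicity of 0.75 at the transition state. The blind forecast that the transition state would be early holds: the saddle point is early.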